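Groups at the reacting atoms, read straight off the drawing: `C[C:6](=[O:1])[C:5](C(F)F)=[C:2]=[O:9].C[C:3]#[CH:10]>>C[c:6]1[o:1][c:3](C)[cH:10][c:2](=[O:9])[c:5]1C(F)F`.

The step drawn here, read from left to right, is a [4+2] cycloaddition of an alpha-oxoketene with an alkyne to a 4H-pyran-4-one.

The oxoketene, `C[C:6](=[O:1])[C:5](=[C:2]=[O:9])C(F)F`, has a methyl group and the carbonyl oxygen O1 on C6. C6 is bonded to C5, which carries a difluoromethyl group and is double-bonded to the ketene carbon C2, with O9 on the far side of C2. The alkyne, `[CH:10]#[C:3]C`, is propyne: C3 bears a methyl group, C10 bears one hydrogen, and a triple bond joins the two. The product side is one molecule, `C[c:3]1[cH:10][c:2](=[O:9])[c:5](C(F)F)[c:6](C)[o:1]1`, with a six-membered ring running O1, C3, C10, C2, C5, C6 and back to O1. Two bonds are new. O1-C3 forms between the carbonyl oxygen and the methyl-bearing alkyne carbon, and C2-C10 forms between the ketene carbon and the hydrogen-bearing alkyne carbon. Each new bond joins an end of the four-atom chain O1, C6, C5, C2 to an end of C3-C10. O1-C6 drops to a single bond, as does C5-C2, and C6-C5 rises to a double bond. C3-C10, triple in the alkyne, is a double bond in the ring.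

Reaction energies are differences between the separate, relaxed molecules of the two sides; electronic energies in the gas phase are used throughout; the two levels differ in how the energy is computed, not in the structures: the geometries are those of B3LYP-D3(BJ)/def2-SVP. This step's reaction energy reads -66.6 kcal/mol at B3LYP-D3(BJ)/def2-SVP and -60.9 kcal/mol at ωB97M-V/def2-TZVP: a shift of +5.7 kcal/mol. For this class (277 counted steps), the shift has a median of +6.0 kcal/mol, eight of ten from +4.5 kcal/mol to +7.2 kcal/mol; this step, one of those counted, lies inside that span. On a further step of the class, the estimate of the reaction energy at ωB97M-V/def2-TZVP is the value at B3LYP-D3(BJ)/def2-SVP plus 6.0 kcal/mol, with a margin of 1.5 kcal/mol (how far that span reaches from its median); such a margin covers the move from one level to the other and says nothing of the error left at the second. On this step: -66.6 kcal/mol plus 6.0 kcal/mol gives -60.6 kcal/mol; the value computed at ωB97M-V/def2-TZVP is -60.9 kcal/mol, a gap of 0.3 kcal/mol, inside the margin.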